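The ethyl member: `CC/[N:1]=[CH:8]/[O:9][c:2]1ccccc1>>CC[N:1]([CH:8]=[O:9])[c:2]1ccccc1`

The 2-fluorophenyl member: `Fc1ccccc1/[N:1]=[CH:8]/[O:9][c:2]1ccccc1>>Fc1ccccc1[N:1]([CH:8]=[O:9])[c:2]1ccccc1`

The two reactions shown share their class: either one, taken from left to right as drawn, is a Chapman rearrangement.

One group separates the two structures: the ethyl member has an ethyl group on N1, and the 2-fluorophenyl member has a 2-fluorophenyl group there. On the left-hand side of each reaction stands a single molecule. In it, N1 is double-bonded to C8, C8 carries one hydrogen and is singly bonded to O9, and O9 is bonded to C2, a carbon of an unsubstituted phenyl ring. On the right-hand side stands a single molecule with the same atoms. N1 has three single bonds there, to C8, to C2 and to the varied group, and C8 with its hydrogen and O9 make up a formyl group.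

The C2-N1 bond is new on the right-hand side, so the phenyl ring sits on nitrogen. C2-O9 breaks, which leaves O9 bonded to C8 alone. O9-C8 rises to a double bond, and C8-N1 drops to a single bond.

The varied group stands on N1 on both sides, directly on an atom whose bonds change. In the ethyl member, N1 is joined to the methylene carbon of the group, and the methyl carbon is the next atom out. In the 2-fluorophenyl member, N1 is joined to a ring carbon, and the fluorine stands on the ring carbon next to that one.

Reaction energies are ranked with their signs, the more negative being the lower, and not ranked at 1.0 kcal/mol or less apart; structures are not part of the comparison: reactants and products are those optimised at B3LYP-D3(BJ)/def2-SVP for both levels; both reaction energies are defined alike: the difference between the reactant and the product, each at its lowest located minimum, with the left-hand side subtracted; neither the kind of energy nor the medium changes: each number is an electronic reaction energy in the gas phase.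

Taken at B3LYP/def2-SVP, the reaction energy is -18.7 kcal/mol in the ethyl member's case and -14.0 kcal/mol in the 2-fluorophenyl member's; the two differ by 4.7 kcal/mol, with the ethyl member the lower.

At B3LYP-D3(BJ)/def2-SVP the reaction energy of the ethyl member is -21.3 kcal/mol and that of the 2-fluorophenyl member -17.3 kcal/mol; the ethyl member's reaction energy is the lower of the two, by 4.0 kcal/mol.

Run the 2-fluorophenyl member's reaction forwards and the ethyl member's backwards, on paper: the energy of that exchange is the 2-fluorophenyl member's reaction energy less the ethyl member's.

The step from B3LYP/def2-SVP to B3LYP-D3(BJ)/def2-SVP changes the reaction energy of the ethyl member by -2.6 kcal/mol and that of the 2-fluorophenyl member by -3.3 kcal/mol; the difference was +4.7 kcal/mol and becomes +4.0 kcal/mol: a change of 0.7 kcal/mol.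

For this class the count runs over 178 pairs, which draw on 132 reactions: one reaction energy shifts by 2.3 kcal/mol and a pair's difference by 0.4 kcal/mol (median sizes); in eight pairs out of ten the difference changes by 1.4 kcal/mol at most; for the 90 pairs that can be ranked at B3LYP/def2-SVP, the ranking at B3LYP-D3(BJ)/def2-SVP is the same in 56, reversed in none and too close to call in 34; this pair is part of that count.

If the pair is a new one of this class, the difference at B3LYP-D3(BJ)/def2-SVP can be put equal to the one at B3LYP/def2-SVP, a rule that is off by 1.4 kcal/mol or less eight times out of ten; of the 90 ranked pairs the ranking survives in 56; the 0.4 kcal/mol of a difference compares with 2.3 kcal/mol for a reaction energy on its own: at least double; whether either level is right in itself, these counts do not say.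

This pair: a change of 0.7 kcal/mol in the difference, within the 1.4 kcal/mol that covers eight pairs in ten; the ranking is the same both times: the ethyl member lies lower at B3LYP/def2-SVP and at B3LYP-D3(BJ)/def2-SVP.

How often such an estimate holds was counted on some computed cases of the class; for further cases it may hold less often.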